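Read from the left, the structures of `CC(=O)/[N:7]=[C:9](\[S-])[NH+:2]1CCOCC1.[OH2:6]>>CC(=O)[NH:7][C:9](=S)[N:2]1CCOCC1.[OH2:6]` hold a six-membered ring of four carbons, one oxygen and one nitrogen. This ring nitrogen is N2, which bears a positive formal charge and is bonded to H2 and C9. C9 also carries a negatively charged sulfur and a double bond to N7, and N7 carries an acetyl group. The other species is a water molecule, with O6 bonded to H6. Partner A is `CC(=O)/[N:7]=[C:9](\[S-])[NH+:2]1CCOCC1`, which bears N2, H2, N7 and C9, and partner B is `[OH2:6]`, which bears H6 and O6. As drawn, from left to right, this step is a proton transfer step of an addition of a nitrogen nucleophile to a heterocumulene (the proton moves in the zwitterion over one relay molecule).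

On the right of the drawing, the former H6 is bonded to N7 and the former H2 to O6. Two bonds form, H2-O6 and N7-H6, and two break, H2-N2 and O6-H6. N7-C9 drops to a single bond, and the bond from C9 to sulfur rises to a double bond. Does the oxygen take H2 in the same step in which it hands H6 to N7? How long are the four bonds at the saddle point? The optimised structure has H2-O6 at 1.43 Å and N7-H6 at 1.21 Å and H2-N2 at 1.14 Å and O6-H6 at 1.31 Å at the transition state, with a single imaginary frequency of 1058i cm-1. The two bonds that break start from an H2-N2 distance of 1.05 Å at the reactant end of the path and an O6-H6 distance of 0.97 Å. The two new bonds end at an H2-O6 distance of 0.97 Å at the product end of the path and an N7-H6 distance of 1.03 Å.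

The bond orders are of Wiberg's kind, in the IAO basis and the charges are IAO charges. How far has each bond come on that measure? For the two bonds at O6, O6-H6 stands at 64% of its change in bond order at the transition state, and H2-O6 stands at 22% of its change in bond order. For the two bonds at the nitrogens, N7-H6 stands at 66% of its change in bond order, and H2-N2 stands at 20% of its change in bond order. At the transition state, N7-H6 is further along than H2-N2, while at the transition state, H2-O6 and H2-N2 are about equally far along. Where between the two ends of the path does the structure lie? On average the four forming and breaking bonds stand at 43% of their change in bond order at the transition state, and the saddle point is central. What of C9, the carbon between the two nitrogens? Its two bonds to them come out with a bond order of 1.34 for N7-C9 at the transition state and a bond order of 0.92 for N2-C9.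

Which partner gives electrons on the way to this point? Partner A has given up 0.20 e of charge at the transition state, and partner B has taken up 0.20 e of charge at the transition state.

What does it cost to bend each partner into shape, and how high is the barrier? For all the energies that come next, energies are given in electronic energy at B3LYP-D3(BJ)/ma-def2-SVP (with p functions on hydrogen) in a conductor-like polarizable continuum model of water and a barrier is counted from the complex of the two partners, unless something else is named; the geometries were optimised in that medium too. On the cost of bending, the electronic distortion energy of partner A at B3LYP-D3(BJ)/ma-def2-SVP (with p functions on hydrogen) in a conductor-like polarizable continuum model of water, 15.0 kcal/mol, is smaller than that of partner B, 35.0 kcal/mol. Against this stands an electronic interaction energy of -41.3 kcal/mol between the two distorted partners at the transition state at B3LYP-D3(BJ)/ma-def2-SVP (with p functions on hydrogen) in a conductor-like polarizable continuum model of water. For the climb from the starting complex, the calculation gives a barrier of 12.7 kcal/mol above the complex of the two partners, in electronic energy at B3LYP-D3(BJ)/ma-def2-SVP (with p functions on hydrogen) in a conductor-like polarizable continuum model of water. Where does the step end? The path closes with a reaction energy that comes to -17.3 kcal/mol between the minima at the two ends of the path, in electronic energy at B3LYP-D3(BJ)/ma-def2-SVP (with p functions on hydrogen) in a conductor-like polarizable continuum model of water.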